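How high is the barrier of the step `C[CH:7]=[N+:9]=[N-:8].C[C:2]#[C:4]c1ccco1>>C[C@H:7]1[N:9]=[N:8][C:2](C)=[C:4]1c1ccco1`, and how far does that number differ from level to level on one set of geometries?

Two bonds have to be made, C7-C4 and N8-C2, and none is drawn as breaking outright. C7-N9 drops to a single bond, and C4-C2 drops to a double bond. C7 keeps its methyl group and its hydrogen, C2 keeps its methyl group, and C4 keeps the furan ring. The new ring of the product `C[C:2]1=[C:4](c2ccco2)[C@@H:7](C)[N:9]=[N:8]1` has five atoms: C7, N9, N8, C2 and C4. As drawn, from left to right, this step is a 1,3-dipolar cycloaddition of a diazo compound to an alkyne.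

At the saddle point the reacting atoms form a ring of five atoms. That saddle point and the minima on both sides were optimised at B3LYP-D3(BJ)/def2-SVP, and every other level is a single point on those geometries. How high does the saddle point stand, and what does each level make of it? For the energies, here the level is B3LYP-D3(BJ)/def2-SVP in the gas phase, energies are told in electronic energy and a barrier is measured from the separated molecules, save where something else is named.

The calculation arrives at a 10.1 kcal/mol barrier in electronic energy above the separated molecules at B3LYP-D3(BJ)/def2-SVP in the gas phase. The same basis set, with the dispersion term left out of the level, brings a 17.7 kcal/mol barrier in electronic energy above the separated molecules at B3LYP/def2-SVP//B3LYP-D3(BJ)/def2-SVP in the gas phase. A change of basis set comes next, with an 8.8 kcal/mol barrier in electronic energy above the separated molecules at B3LYP-D3(BJ)/6-31G(d)//B3LYP-D3(BJ)/def2-SVP in the gas phase. Another basis set yields a 12.8 kcal/mol barrier in electronic energy above the separated molecules at B3LYP-D3(BJ)/def2-TZVP//B3LYP-D3(BJ)/def2-SVP in the gas phase. Another functional on that basis set returns an 11.9 kcal/mol barrier in electronic energy above the separated molecules at PBE0-D3(BJ)/def2-TZVP//B3LYP-D3(BJ)/def2-SVP in the gas phase.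

Now the reaction energies. The geometry's own level has a reaction energy that comes to -58.5 kcal/mol in electronic energy between the separate, relaxed molecules of the two sides at B3LYP-D3(BJ)/def2-SVP in the gas phase. The same structures yield a reaction energy that comes to -50.4 kcal/mol in electronic energy between the separate, relaxed molecules of the two sides at B3LYP/def2-SVP//B3LYP-D3(BJ)/def2-SVP in the gas phase. Next stands a reaction energy that comes to -62.3 kcal/mol in electronic energy between the separate, relaxed molecules of the two sides at B3LYP-D3(BJ)/6-31G(d)//B3LYP-D3(BJ)/def2-SVP in the gas phase. After it comes a reaction energy that comes to -53.5 kcal/mol in electronic energy between the separate, relaxed molecules of the two sides at B3LYP-D3(BJ)/def2-TZVP//B3LYP-D3(BJ)/def2-SVP in the gas phase. The series closes with a reaction energy that comes to -63.4 kcal/mol in electronic energy between the separate, relaxed molecules of the two sides at PBE0-D3(BJ)/def2-TZVP//B3LYP-D3(BJ)/def2-SVP in the gas phase.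

How large is each shift of the barrier? For the dispersion term, at B3LYP-D3(BJ)/def2-SVP, in electronic energy, the D3(BJ) dispersion term lowers the barrier, counted from the separated molecules, by 7.6 kcal/mol. For the change of basis set, set against B3LYP-D3(BJ)/def2-SVP, B3LYP-D3(BJ)/6-31G(d)//B3LYP-D3(BJ)/def2-SVP lowers the barrier, counted from the separated molecules, by 1.3 kcal/mol; both barriers are in electronic energy in the gas phase. With the next basis set, set against B3LYP-D3(BJ)/def2-SVP, B3LYP-D3(BJ)/def2-TZVP//B3LYP-D3(BJ)/def2-SVP raises the barrier, counted from the separated molecules, by 2.7 kcal/mol; both barriers are in electronic energy in the gas phase. The change of functional remains: set against B3LYP-D3(BJ)/def2-SVP, PBE0-D3(BJ)/def2-TZVP//B3LYP-D3(BJ)/def2-SVP raises the barrier, counted from the separated molecules, by 1.8 kcal/mol; both barriers are in electronic energy in the gas phase.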